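Every path here starts from the same two molecules, `CO[c:1]1o[cH:4][cH:3][cH:5]1` and `C/[CH:6]=[CH:7]/C#N`. The first is a five-membered ring with the methoxy group on C1 and a ring oxygen that links C1 to C4. The second is an open chain with the methyl group on C6 and the cyano group on C7. On all four paths, C1 and C4 each take up one new carbon-carbon bond to the pair C6 and C7. C6-C7 drops to a single bond, and C5-C3 rises to a double bond. The ring oxygen stays bonded to C1 and C4 and ends up as a bridge in the product. At each transition state, the reacting atoms form a ring of six atoms.

Where do the paths part? C6 and C7 carry different groups, and two pairings of the four carbons are open. In the meta pair of paths, C1-C6 and C4-C7 form, as the exo meta path shows: `CO[c:1]1o[cH:4][cH:3][cH:5]1.C/[CH:6]=[CH:7]/C#N>>CO[C@:1]12O[C@H:4]([CH:3]=[CH:5]1)[C@@H:7](C#N)[C@@H:6]2C`. In the ortho pair, C1-C7 and C4-C6 form, as the endo ortho path shows: `CO[c:1]1o[cH:4][cH:3][cH:5]1.C/[CH:6]=[CH:7]/C#N>>CO[C@@:1]12O[C@@H:4]([CH:3]=[CH:5]1)[C@H:6](C)[C@H:7]2C#N`.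

Each pair then divides by name, with the same new bonds on both of its paths. The exo meta path leads to `CO[C@@]12C=C[C@@H](O1)[C@@H](C#N)[C@@H]2C` and the endo meta path to `CO[C@@]12C=C[C@@H](O1)[C@H](C#N)[C@H]2C`. The endo ortho path leads to `CO[C@]12C=C[C@H](O1)[C@H](C)[C@H]2C#N` and the exo ortho path to `CO[C@@]12C=C[C@@H](O1)[C@H](C)[C@H]2C#N`. Three questions are open. How far have the new bonds come at each transition state? How high is each barrier? What at the transition state goes with the barrier?

The first question concerns bond orders, and later ones concern charges: the charges are IAO charges and the bond orders are of Wiberg's kind, in the IAO basis, at B3LYP-D3(BJ)/def2-SVP. For the meta pair, the two forming bonds have made 46% of their change in bond order on average at the transition state of the exo meta path, and the two forming bonds have made 45% of their change in bond order on average at the transition state of the endo meta path. For the ortho pair, the two forming bonds have made 43% of their change in bond order on average at the transition state of the endo ortho path, and the two forming bonds have made 41% of their change in bond order on average at the transition state of the exo ortho path. Placed on the path as a whole, the transition state is central in all four paths.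

How high are the four barriers? Every energy from here on follows one convention: the level is ωB97M-V/def2-TZVP//B3LYP-D3(BJ)/def2-SVP in the gas phase and the energies are given in electronic energy, unless something else is named; a barrier is counted from the separated molecules. The calculation gives the four paths side by side: in rising order of the barrier in electronic energy above the separated molecules at ωB97M-V/def2-TZVP//B3LYP-D3(BJ)/def2-SVP in the gas phase: the exo ortho path, 17.6 kcal/mol, and the endo ortho path, 17.7 kcal/mol, about the same; the exo meta path, 20.6 kcal/mol; the endo meta path, 22.3 kcal/mol. Within the ortho pair, the barrier in electronic energy above the separated molecules at ωB97M-V/def2-TZVP//B3LYP-D3(BJ)/def2-SVP in the gas phase of the exo ortho path and that of the endo ortho path lie 0.1 kcal/mol apart, which counts as about the same. The exo ortho path and the endo ortho path lie too close to name a winner. Between the two exo paths, the barrier in electronic energy above the separated molecules at ωB97M-V/def2-TZVP//B3LYP-D3(BJ)/def2-SVP in the gas phase of the exo ortho path lies 3.0 kcal/mol below that of the exo meta path. Across the two ends of the fork, with the names exo and endo also exchanged, the barrier in electronic energy above the separated molecules at ωB97M-V/def2-TZVP//B3LYP-D3(BJ)/def2-SVP in the gas phase of the endo meta path lies 4.7 kcal/mol above that of the exo ortho path.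

The four products are distinct structures, and each path has its own reaction energy. How do these four values stand? In rising order of the reaction energy in electronic energy between the separate, relaxed molecules of the two sides at ωB97M-V/def2-TZVP//B3LYP-D3(BJ)/def2-SVP in the gas phase: the endo meta path, -16.7 kcal/mol, and the endo ortho path, -16.6 kcal/mol, and the exo meta path, -15.8 kcal/mol, about the same; the exo ortho path, -14.7 kcal/mol.

The next question returns to the two new bonds on each path. How evenly do they form at the transition state? Computed synchronicity answers it: in rising order of the synchronicity at the transition state: the exo ortho path, 0.47; the endo ortho path, 0.64; the exo meta path, 0.90; the endo meta path, 0.98. The individual bonds can then be read path by path. At the transition state of the endo ortho path, C1-C7 is less advanced than C4-C6, and at the transition state of the exo ortho path, C4-C6 is further along than C1-C7. On the meta side, C1-C6 and C4-C7 are about equally far along at the transition state of the endo meta path.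

One atom remains to look at. C1 bears the methoxy group and the ring oxygen, and it takes up a new bond on all four paths, from C6 in the meta pair and from C7 in the ortho pair. What charge does it carry at each transition state? The meta pair shows C1 with a charge of 0.37 e at the transition state of the exo meta path and C1 with a charge of 0.37 e at the transition state of the endo meta path. The ortho pair shows C1 with a charge of 0.41 e at the transition state of the endo ortho path and C1 with a charge of 0.43 e at the transition state of the exo ortho path. Does the charge on C1 at the transition state go along with the barrier across these four paths? Among the four paths, in every pair that differs in both, the lower barrier in electronic energy above the separated molecules at ωB97M-V/def2-TZVP//B3LYP-D3(BJ)/def2-SVP in the gas phase goes with the more positive charge on C1 at the transition state; in one further pair the barrier differs though that charge does not.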